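I begin at the reactant end of the path, where every bond is still as it stands on the left of this scheme: `C[C:6]1=[C:1](c2ccco2)[C@H:9]2CC[C@@H:3]1[C:4]2=[O:8]>>C[C:6]1=[CH:3]CC[CH:9]=[C:1]1c1ccco1.[C-:4]#[O+:8]`. The step drawn here, read from left to right, is a cheletropic loss of carbon monoxide from a cyclic ketone to a diene.

The left-hand molecule is a bridged bicyclic ketone, and it helps to walk round it atom by atom. C6 and C1 are joined by the ring double bond. C6 carries a methyl group. C1 carries a furan ring, attached through the furan carbon next to the ring oxygen. C1 is also bonded to C9, and C6 is also bonded to C3. C9 and C3 are the bridgehead carbons, and each bears one hydrogen. They are linked three ways: through C1 and C6, through a chain of two methylene groups, and through the carbonyl carbon C4. C4 is bonded to C9, to C3 and to O8, and to nothing else. The molecule therefore has a six-membered carbon ring, made up of C1, C6, C3, the two methylene carbons and C9, spanned by a one-carbon carbonyl bridge.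

Now the changes. Two bonds break, C9-C4 and C3-C4. Both are single bonds to the carbonyl carbon, so C4 and O8 leave as one unit. C4-O8 is drawn as a double bond in the ketone and as a triple bond in the carbon monoxide on the right. In the remaining ring, C9-C1 rises to a double bond and C6-C3 rises to a double bond, while C1-C6 drops to a single bond. No pair of atoms that started apart ends up bonded in this step. The six-membered ring stays intact with the same six carbons, and it now holds the diene `C[C:6]1=[CH:3]CC[CH:9]=[C:1]1c1ccco1`, with its double bonds joined through C1-C6.

The groups on the reacting atoms stay where they were. The methyl group remains on C6 and the furan ring on C1, and these are the two inner carbons of the diene. C3 and C9, its two ends, each keep one hydrogen and one methylene neighbour. The two breaking bonds are the same kind of bond, but their surroundings differ: C9 stands next to the furan-bearing C1, and C3 stands next to the methyl-bearing C6. None of the furan ring's own bonds is among those that change.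

Energies are electronic, at B3LYP-D3(BJ)/def2-SVP in the gas phase, counted from the minimum at the reactant end of the path; how far a bond has come means the share made of its change in Wiberg bond order between the path's two ends. This step's barrier is 37.7 kcal/mol and its reaction energy +12.8 kcal/mol. At the saddle point C9-C4 measures 2.05 Å (bond order 0.42) and C3-C4 measures 2.18 Å (bond order 0.34). There the two breaking bonds have come 59% of their way on the mean; in its class, 333 steps computed alike, the median is 58% and eight of ten lie between 56% and 60%: this step lies at the upper edge of that span, within a point of its end. Halved at the median of their reaction energies, +28.4 kcal/mol, these steps show a median of 57% at the saddle points of the less uphill half and of 58% in the other half: within a point of each other: in this class the two halves do not part; this step is of the less uphill half. Its class beside two others computed alike, in the order of their median reaction energies; each gives that median and the median of how far the bonds have come at the saddle points: 120 steps of the kind a 1,3-dipolar cycloaddition of an azomethine imine to an alkene: -37.5 kcal/mol, 31%; 209 steps of the kind a four-electron ring opening of a 2H-oxete: -27.6 kcal/mol, 48%; this step's own class, 333 steps: +28.4 kcal/mol, 58%. In this step's class the bonds have come within 2 points of the class's median in eight of ten or more of the steps: so much to allow for on a next step of the class.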